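On seeing the structures, the forecaster judged the fused ring fairly electron-rich and a poor home for extra charge. The structures are these: `c1c2n(nc(-c3ccc(cc3)F)c2-c2ccnc(n2)NC2CCCC2)c(c[c:8]1[Cl:7])N(C)C.C[S-:4]>>CN(c1n2c(c[c:8]([S:4]C)c1)c(c(n2)-c1ccc(cc1)F)-c1ccnc(n1)NC1CCCC1)C.[Cl-:7]`. The drawing shows an attack by an anion on a halogen-bearing aromatic carbon.

The forecaster reasoned, mistakenly, that attack of S4 at C8 would place negative charge on the two neighbouring ring carbons and on the bridgehead nitrogen; within the fused rings, resonance puts the charge on one of those carbons, on the carbon bearing the pyrimidine and on the other pyrazole nitrogen. On that premise, it argued that the bridgehead nitrogen would be a poor acceptor because its lone pair would be shared with the ring system. The forecaster expected the dimethylamino group to give little directly to C8. It assumed that the pyrimidine and fluorophenyl groups would offer some inductive and polarisation help for the extra charge, but it judged neither group to be placed for strong direct delocalisation onto C8, probably wrongly for the pyrimidine, which is placed to take up the charge by resonance.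

The forecaster expected no stable addition intermediate and pictured a single concerted displacement. It judged the methanethiolate a soft anion but mistook it for a charge-delocalised and only moderate nucleophile, when it is a strong one with its charge localised on sulfur. The forecaster concluded that moving charge from sulfur into so poor an acceptor should raise the barrier. It thought that contacts of the reacting pair with ring hydrogens or the amine hydrogen might also be lost, and that this should add to the barrier. It pictured both changing bonds as stretched at the saddle point. The forecaster expected C8-Cl7 to lie well beyond its normal length, and it expected C8-S4 to lie clearly beyond its length in the product.

Both energies and geometries are those of a neural network potential, OrbMol v2. For the energies, gas-phase free energy (298 K, 1 atm, low modes after Grimme) is meant, measured from the complex of the two partners. The calculation arrives at a barrier that comes to 9.6 kcal/mol. The blind guess of 27.0 kcal/mol for the barrier came out 17.4 kcal/mol too high. The overall step comes to a reaction energy of -25.9 kcal/mol between the path's two minima, where the products stay together as one complex. One arrangement and conformer of the partners was followed, and a lower one is not ruled out.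

Charges and Wiberg bond orders were computed with GFN2-xTB. The two changing bonds appear as C8-S4 with a bond order of 0.31 in the transition structure and C8-Cl7 with a bond order of 0.93. Turning to distances, the bond to sulfur appears as C8-S4 at 1.78 Å at the product end and C8-S4 at 2.49 Å at the saddle point. The guess of 2.20 Å for C8-S4 lay 0.29 Å too short. On the chlorine side, the optimised structures have C8-Cl7 of length 1.73 Å at the reactant end and C8-Cl7 at 1.77 Å at the saddle. The forecast of 2.22 Å for C8-Cl7 came out 0.45 Å too long. The potential mimics ωB97M-V/def2-TZVPD. A correction fitted to DFT on steps of this kind lowered the energy of the saddle point by three tenths of a kcal/mol.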